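The groups on the reacting atoms can be read straight off the drawing: `COC(=O)[C:3](C#N)=[N+:5]=[N-:8].CS[C:6]#[CH:9]>>COC(=O)[C@:3]1(C#N)[N:5]=[N:8][C:6](SC)=[CH:9]1`. C3, the carbon of the diazo unit, bears two groups, a methyl ester joined through its carbonyl carbon and a cyano group joined through its carbon, and it is double-bonded to N5. N5 carries a formal positive charge, and the terminal N8 carries a formal negative charge. In the other molecule, `[CH:9]#[C:6]SC`, C6 and C9 are the two carbons of the triple bond: C6 carries a methylthio group through sulfur, and C9 carries a hydrogen.

As drawn, from left to right, this step is a 1,3-dipolar cycloaddition of a diazo compound to an alkyne.

Which atoms of one molecule meet which atoms of the other? As drawn, C3 meets C9, and N8 meets C6. Two bonds form, C3-C9 and N8-C6. Each end of the chain C3, N5, N8 finds one carbon of the triple bond: C3 takes the carbon with the hydrogen, and N8 takes the carbon with the sulfur.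

What becomes of the bonds already present between the reacting atoms? C3-N5 drops to a single bond. C9-C6, a triple bond in the alkyne, is a double bond in the product. N5 and N8 are joined by a double bond in both drawings, and the product has lost the formal charges on these two atoms. Every pair of atoms joined in the reactants stays joined in the product.

What does the product carry at these atoms? In `COC(=O)[C@@:3]1(C#N)[CH:9]=[C:6](SC)[N:8]=[N:5]1` the ring runs through C3, N5, N8, C6 and C9. C3 now has four neighbours: the ester carbon, the cyano carbon, N5 and C9. It is the one ring atom with no double bond in the ring. C6 keeps its methylthio group and C9 keeps its hydrogen.

Which groups stand at the ends of each new bond? C3-C9 has the ester and the cyano group at its C3 end and a hydrogen at its C9 end. N8-C6 has a nitrogen with no substituent at its N8 end and the methylthio group at its C6 end.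

A bond's progress is the share made of its change in Wiberg bond order from end to end of the path; the energies, electronic, in the gas phase, at B3LYP-D3(BJ)/def2-SVP, count from the complex of the two partners. This step's barrier is 21.7 kcal/mol and its reaction energy -33.1 kcal/mol. The saddle point has C3-C9 at 2.19 Å (bond order 0.31) and N8-C6 at 2.24 Å (bond order 0.29).

At the saddle point the two forming bonds have come 29% of their way on the mean; its class, 233 steps computed alike, has a median of 27%, with eight of ten from 23% to 30%: this step lies at the upper edge of that span, within a point of its end. Of these steps the half with a reaction energy of -44.0 kcal/mol or under has its saddle points at a median of 25%, the other half at 28%: in this class the bonds have come less far at the saddle points of the more downhill steps; this step is of the less downhill half. Its class beside two others computed alike, in the order of their median reaction energies; each gives that median and the median of how far the bonds have come at the saddle points: this step's class, 233 steps: -44.0 kcal/mol, 27%; a ring closure of an alpha-diazoimine to a 1,2,3-triazole, 54 steps: -22.4 kcal/mol, 20%; a 1,3-dipolar cycloaddition of nitrous oxide to an alkene, 71 steps: +0.9 kcal/mol, 42%. On a next step of this step's class allow for 4 points to either side of the class's median: eight of ten or more of its steps lie within that; less far the more downhill that next step is. At the more reliable ωB97M-V/def2-TZVP the median reaction energy for the 1,3-dipolar cycloaddition of nitrous oxide to an alkene would be about -5 kcal/mol in place of +0.9 kcal/mol, so over half of the steps counted for it are downhill, not uphill.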